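I read the drawing before anything else: `C1CC([S@:4](=[O:6])[S:5][CH:3]2CCCC2)C1>>C1CC([S:4][OH:6])C1.C1CC[C:3](=[S:5])C1`. S4 carries the oxygen O6 and a four-membered carbon ring. S4 is also bonded to S5. S5 sits on C3, a carbon of a five-membered ring, and C3 bears H3.

What must change? H3-O6 forms. H3-C3 breaks. S5-S4 breaks. C3-S5 rises to a double bond. S4-O6 drops to a single bond. At the transition state O6, S4, S5, C3 and H3 form a ring of five atoms.

As drawn, from left to right, this step is a syn elimination of a thiosulfinate over five centres, giving a thiocarbonyl compound and a sulfenic acid.

What would one expect from the structures alone? The forecaster reasoned that S5-S4 would be weak and cheap to cleave. It mistook H3, which is α to sulfur, for an unactivated hydrogen, and reasoned that its transfer would be the costly part. It expected a barrier somewhat below that of a plain alkyl sulfoxide elimination.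

Now the energy balance. The forecaster reasoned that H3-C3 and a weak S5-S4 would be exchanged for H3-O6 and a weak carbon-sulfur pi bond. It expected the step to be uphill.

Time for numbers. The level is ωB97M-V/def2-TZVP//B3LYP-D3(BJ)/def2-SVP in the gas phase, the energies are given in electronic energy and a barrier is counted from the reactant at its lowest located minimum, unless something else is named.

How high is the climb? The calculation gives a 28.9 kcal/mol barrier at ωB97M-V/def2-TZVP//B3LYP-D3(BJ)/def2-SVP in the gas phase, in electronic energy, above the reactant at its lowest located minimum.

The blind forecast of 29.0 kcal/mol for the barrier in electronic energy above the reactant at its lowest located minimum at ωB97M-V/def2-TZVP//B3LYP-D3(BJ)/def2-SVP in the gas phase turned out 0.1 kcal/mol too high, which counts as a hit.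

Where does the count start? I have one molecule here, and its path has a minimum of its own. I commit to that second starting point as well, and I find a 26.9 kcal/mol barrier at ωB97M-V/def2-TZVP//B3LYP-D3(BJ)/def2-SVP in the gas phase, in electronic energy, above the minimum at the reactant end of the path.

Now I keep the geometries and swap the method. With the saddle point and the minima on both sides kept as optimised at B3LYP-D3(BJ)/def2-SVP, the barrier in electronic energy above the reactant at its lowest located minimum in the gas phase comes to 16.8 kcal/mol at B3LYP-D3(BJ)/def2-SVP, 19.4 kcal/mol at B3LYP/6-31G(d), 17.3 kcal/mol at PBE0-D3(BJ)/def2-SVP, 21.6 kcal/mol at ωB97X-D/6-311+G(d,p) and 28.9 kcal/mol at ωB97M-V/def2-TZVP.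

I take the shifts one at a time. From B3LYP-D3(BJ)/def2-SVP to B3LYP/6-31G(d)//B3LYP-D3(BJ)/def2-SVP the barrier, counted from the reactant at its lowest located minimum, rises by 2.6 kcal/mol; both barriers are in electronic energy in the gas phase. Next, from B3LYP-D3(BJ)/def2-SVP to PBE0-D3(BJ)/def2-SVP//B3LYP-D3(BJ)/def2-SVP the barrier, counted from the reactant at its lowest located minimum, moves by 0.5 kcal/mol: the two values count as about the same; both barriers are in electronic energy in the gas phase. Then, from B3LYP-D3(BJ)/def2-SVP to ωB97X-D/6-311+G(d,p)//B3LYP-D3(BJ)/def2-SVP the barrier, counted from the reactant at its lowest located minimum, rises by 4.8 kcal/mol; both barriers are in electronic energy in the gas phase.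

Last come the surroundings of the molecule. At B3LYP-D3(BJ)/def2-SVP, in electronic energy, a conductor-like polarizable continuum model of acetonitrile in place of the gas phase raises the barrier, counted from the reactant at its lowest located minimum, by 1.6 kcal/mol. With the other model of that solvent, at B3LYP-D3(BJ)/def2-SVP, in electronic energy, the SMD (solvation model based on density) continuum model of acetonitrile in place of the gas phase moves the barrier, counted from the reactant at its lowest located minimum, by 0.8 kcal/mol: the two values count as about the same. For the second solvent, at B3LYP-D3(BJ)/def2-SVP, in electronic energy, a conductor-like polarizable continuum model of toluene in place of the gas phase moves the barrier, counted from the reactant at its lowest located minimum, by 0.8 kcal/mol: the two values count as about the same. And with its other model, at B3LYP-D3(BJ)/def2-SVP, in electronic energy, the SMD (solvation model based on density) continuum model of toluene in place of the gas phase moves the barrier, counted from the reactant at its lowest located minimum, by 0.1 kcal/mol: the two values count as about the same.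

That settles the climb. Now I go to the far end of the step.

The blind forecast of 12.0 kcal/mol for the reaction energy in electronic energy between the separate, relaxed molecules of the two sides at ωB97M-V/def2-TZVP//B3LYP-D3(BJ)/def2-SVP in the gas phase turned out 4.4 kcal/mol too low.

I write down a reaction energy of 16.4 kcal/mol at ωB97M-V/def2-TZVP//B3LYP-D3(BJ)/def2-SVP in the gas phase, in electronic energy, between the separate, relaxed molecules of the two sides.

Next comes a reaction energy of 7.1 kcal/mol at ωB97M-V/def2-TZVP//B3LYP-D3(BJ)/def2-SVP in the gas phase, in electronic energy, between the minima at the two ends of the path.

The step closes with a reaction energy of 0.3 kcal/mol at B3LYP-D3(BJ)/def2-SVP in the gas phase, in electronic energy, between the minima at the two ends of the path.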